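In `C[C:2]1=[CH:4][CH:1]=[C:3](C(F)(F)F)[CH2:12][CH2:6]1.O=C1OC(=O)[CH:5]=[CH:8]1>>C[c:2]1[cH:4][cH:1][c:3](C(F)(F)F)[cH:12][cH:6]1.O=C1OC(=O)[CH2:5][CH2:8]1`, a trifluoromethyl group sits on C3 and a methyl group on C2, and these two ring carbons are the neighbours of the methylene carbons: C3 is bonded to C12, and C2 to C6. In the alkene, C5 and C8 each bear a carbonyl carbon of the anhydride.

The step drawn here, read from left to right, is a transfer of two hydrogens from a dihydroarene to an alkene, drawn as one step.

The dihydroarene `C[C:2]1=[CH:4][CH:1]=[C:3](C(F)(F)F)[CH2:12][CH2:6]1` is a six-membered carbocycle with two ring double bonds, C2-C4 and C1-C3, linked through the single bond C4-C1. The alkene `O=C1[CH:8]=[CH:5]C(=O)O1` is a cyclic anhydride with five ring atoms, and its carbon-carbon double bond is C8-C5. The product side holds `C[c:2]1[cH:4][cH:1][c:3](C(F)(F)F)[cH:12][cH:6]1`, a benzene ring with the methyl and trifluoromethyl groups at opposite ring positions, and `O=C1[CH2:8][CH2:5]C(=O)O1`, a cyclic anhydride with a saturated carbon pair in the ring. H12 passes from C12 to C8, and H6 passes from C6 to C5. The new bonds are H12-C8 and H6-C5, while C12-H12 and C6-H6 are gone. C8-C5 drops to a single bond. In the new benzene ring, C12-C6, C12-C3, C6-C2 and C4-C1 gain double-bond character, and C2-C4 and C1-C3 lose double-bond character. On the product side, C12 and C6 carry one hydrogen each, and C5 and C8 carry two each.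

Each reaction energy is taken between the separate, relaxed molecules of the two sides; the energies are electronic, in the gas phase; one set of geometries, optimised at B3LYP-D3(BJ)/def2-SVP, serves both levels. The reaction energy of this step is -34.8 kcal/mol at M06-2X/def2-TZVP, -34.4 kcal/mol at ωB97M-V/def2-TZVP; that is a shift of +0.4 kcal/mol. Over 50 counted steps of this class, the same change of level shifts the reaction energy by +0.6 kcal/mol in the median, by +0.4 kcal/mol to +0.9 kcal/mol in eight of ten; this step is not among those counted; it lies at the lower end of that span. Given a further step of the class, add 0.6 kcal/mol to its reaction energy at M06-2X/def2-TZVP to estimate the one at ωB97M-V/def2-TZVP, allowing 0.3 kcal/mol, as far as that span reaches from the median; what the margin covers is the shift's spread among the counted steps, not the error of either level. This step by the rule: -34.8 kcal/mol plus 0.6 kcal/mol comes to -34.2 kcal/mol; the calculation at ωB97M-V/def2-TZVP has -34.4 kcal/mol; the two values lie 0.2 kcal/mol apart, inside the margin; without the median shift the two values lie 0.4 kcal/mol apart.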